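Begin with the ring of four reacting atoms at the saddle point, and read it off this step: `[H]/[N:3]=[C:6](\O)C/[CH:2]=[CH:8]/C>>C[C@H:8]1[NH:3][C@:6]2(O)C[C@@H:2]21`. A carbon-carbon bond forms, a carbon-nitrogen bond forms, a carbon-carbon double bond becomes a single bond and a carbon-nitrogen double bond becomes a single bond: this step and the other members of its class, steps that start from one molecule, taken from a public data set and computed anew, share this pattern of bonds. Of a structure only the changing bonds, and which of them have an atom in common, decide on membership; 9 non-hydrogen atoms is the largest member's size.

Which four atoms are they? C2, C6, N3 and C8, in that sequence round the ring. What do you start from? An open chain of five carbons with a nitrogen at its end. At one end of the carbon chain stands C6, which bears a hydroxyl group and a double bond to N3, and N3 carries one hydrogen. A methylene group links C6 to C2. C2 bears one hydrogen and a double bond to C8, and C8 bears one hydrogen and the methyl group that ends the chain.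

What happens to the bonds? C6-C2 forms, and C8-N3 forms. C2-C8 drops to a single bond, and C6-N3 drops to a single bond.

What is new in the product? You now have two rings that share the C6-C2 bond: a three-membered ring of C2, C6 and the methylene carbon, and a four-membered ring of C2, C6, N3 and C8. C6 now bears four single bonds, to oxygen, N3, C2 and the methylene carbon. N3 is an amine nitrogen between C6 and C8. C2 is bonded to C6, C8 and the methylene carbon, and C8 to N3, C2 and the methyl group.

In this class one molecule passes through the saddle point; its barriers here are measured from the minimum at the reactant end of the path, at B3LYP-D3(BJ)/def2-SVP, gas phase, on that level's own geometries and harmonic frequencies. Vibrations keep half a quantum each even at absolute zero: the zero-point energy; its change on the way to the saddle point goes into the barrier. The electronic barrier of this step, 59.1 kcal/mol, becomes 57.9 kcal/mol with zero-point energy: the correction amounts to -1.2 kcal/mol. The class is counted over 77 steps: their median correction is -1.9 kcal/mol, and four in five of them fall between -2.8 kcal/mol and -0.5 kcal/mol; the step told here lies inside that range. To estimate a further step of this class, take 1.9 kcal/mol off its electronic barrier and expect to be within 1.4 kcal/mol, as for at least four in five counted steps. Applied here the rule yields 57.2 kcal/mol, the calculation 57.9 kcal/mol; that leaves 0.7 kcal/mol, which is inside the margin.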